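Student: In `CC[C:5](C(=[OH+])/[CH:9]=[CH:3]/Cl)=[CH2:2]>>CC[C+:5]1C(O)=[CH:9][C@H:3](Cl)[CH2:2]1`, which bonds have to be made and broken, and how far does the barrier of this step depend on the kind of calculation?

Tutor: Start with the bonds. C2-C3 is the one new bond to make. What gives way is three double bonds: C2-C5, C9-C3 and the carbon-oxygen bond each drop to a single bond. The step drawn here, read from left to right, is a Nazarov cyclisation. Now let us go through the reactant slowly, from the middle outward. Its centre is a carbonyl carbon, unlabelled in the drawing, and the oxygen on that carbon carries a proton and the positive charge of the molecule. Two arms leave this carbon, each with a carbon-carbon double bond. One arm begins at C5, which bears an ethyl group and is doubly bonded to the terminal methylene carbon C2. The other arm begins at C9, which bears one hydrogen and is doubly bonded to C3, and C3 bears one hydrogen and the chlorine. As drawn, the chlorine and the carbonyl carbon lie on opposite sides of that double bond. The chain C2, C5, carbonyl carbon, C9, C3 has C2 and C3 as its two ends, so joining them closes a ring. The product holds a new five-membered carbon ring. In it C5 bears the ethyl group and the positive charge, the former carbonyl carbon bears a hydroxyl group and a double bond to C9, and C3, with its chlorine and hydrogen, is a stereocentre.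

On geometries from B3LYP-D3(BJ)/def2-SVP throughout: electronic energies in the gas phase, with barriers from the reactant at its lowest located minimum. The barrier of this step: 19.4 kcal/mol at B3LYP/def2-SVP; 18.1 kcal/mol at B3LYP-D3(BJ)/def2-SVP; the move, -1.3 kcal/mol. That move has a median of -1.4 kcal/mol in its class (133 steps computed alike) and runs from -2.2 kcal/mol to -0.6 kcal/mol in eight of ten: this step lies inside that span. The barrier at B3LYP/def2-SVP with the class's median added came within 0.8 kcal/mol of the barrier at B3LYP-D3(BJ)/def2-SVP in eight of ten or more of these steps: allow for as much on a next step of the class. For this step the sum is 18.0 kcal/mol and the barrier at B3LYP-D3(BJ)/def2-SVP 18.1 kcal/mol: 0.1 kcal/mol apart, within the allowance; with nothing added the two barriers lie 1.3 kcal/mol apart; this step is one of the 133 steps counted.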